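Read from left to right, the drawn reaction `CC(=O)[N-:4]/[N+:7](C)=[N:9]/C.C1[CH:3]=[CH:5]1>>CC(=O)[N:4]1[N:7](C)[N:9](C)[C@H:3]2C[C@@H:5]12` places an acetyl group on N4, which carries the formal negative charge, and methyl groups on the central N7, with its formal positive charge, and on N9. The partner is a three-membered ring in which a methylene group is bonded to both C3 and C5, and these two carbons share the double bond. As drawn, from left to right, this step is a 1,3-dipolar cycloaddition of an azimine to an alkene. N9-C3 and N4-C5 form in this step and close a ring of five atoms onto the three-membered ring, while N9-N7 and C3-C5 each drop to a single bond. The transition state is exo.

How high is the saddle point between these structures? In which kind of energy is that height to be stated, and from which zero is it to be counted? A convention comes before any number: what follows is electronic energy at ωB97M-V/def2-TZVP on geometries from B3LYP-D3(BJ)/def2-SVP in the gas phase wherever nothing else is named, with each barrier counted from the separated molecules. On that footing the calculation arrives at a barrier in electronic energy above the separated molecules at ωB97M-V/def2-TZVP//B3LYP-D3(BJ)/def2-SVP in the gas phase that comes to 3.4 kcal/mol.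

With the zero-point term included, the same saddle point has a barrier in electronic energy with zero-point energy above the separated molecules at ωB97M-V/def2-TZVP//B3LYP-D3(BJ)/def2-SVP in the gas phase that comes to 4.8 kcal/mol. The enthalpic counterpart is a barrier in enthalpy above the separated molecules at ωB97M-V/def2-TZVP//B3LYP-D3(BJ)/def2-SVP in the gas phase that comes to 4.0 kcal/mol. The free energy of activation is the difference in Gibbs energy between the transition state and its reference state, the quantity that enters the rate constant. Free energy at the first standard state brings a barrier in free energy (harmonic, 1 atm) above the separated molecules at ωB97M-V/def2-TZVP//B3LYP-D3(BJ)/def2-SVP in the gas phase that comes to 17.6 kcal/mol. Treating the low modes separately, the calculation has a barrier in free energy (low modes after Grimme, 1 atm) above the separated molecules at ωB97M-V/def2-TZVP//B3LYP-D3(BJ)/def2-SVP in the gas phase that comes to 17.3 kcal/mol. A change of standard state gives a barrier in free energy (harmonic, 1 M) above the separated molecules at ωB97M-V/def2-TZVP//B3LYP-D3(BJ)/def2-SVP in the gas phase that comes to 15.7 kcal/mol. Both choices applied at once give a barrier in free energy (low modes after Grimme, 1 M) above the separated molecules at ωB97M-V/def2-TZVP//B3LYP-D3(BJ)/def2-SVP in the gas phase that comes to 15.4 kcal/mol.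

All of these figures start from the separated molecules. The two partners also form a complex at the reactant end of the path, and that minimum is a zero of its own. Counted from it, the calculation shows a barrier in electronic energy above the complex of the two partners at ωB97M-V/def2-TZVP//B3LYP-D3(BJ)/def2-SVP in the gas phase that comes to 8.0 kcal/mol. The free-energy entry from that zero is a barrier in free energy (harmonic, 1 M) above the complex of the two partners at ωB97M-V/def2-TZVP//B3LYP-D3(BJ)/def2-SVP in the gas phase that comes to 11.8 kcal/mol. The distance between the two zeros has its own figure. Counted from the complex of the two partners the barrier in electronic energy at B3LYP-D3(BJ)/def2-SVP in the gas phase is 6.6 kcal/mol higher than counted from the separated molecules. The depth of the complex is no sharp number here: in a double-zeta basis close partners borrow each other's basis functions, and that lowers both the complex and the transition state by a few kcal/mol against the separated molecules.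

Where does the step lead? The path has a reaction energy in electronic energy between the minima at the two ends of the path at B3LYP-D3(BJ)/def2-SVP in the gas phase that comes to -55.0 kcal/mol. The step has a reaction energy in electronic energy between the minima at the two ends of the path at ωB97M-V/def2-TZVP//B3LYP-D3(BJ)/def2-SVP in the gas phase that comes to -58.8 kcal/mol.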